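`O=[S@:1]1[CH2:5][C:7](c2ccc(Br)cc2)=[CH:8][CH2:3][O:9]1`

Ring where the bonds change, noted for later me: S1, C5, C7, C8, C3, O9, and back to S1. The reaction as drawn: `O=[S@:1]1[CH2:5][C:7](c2ccc(Br)cc2)=[CH:8][CH2:3][O:9]1>>O=[S:1]=[O:9].Brc1ccc([C:7](=[CH2:5])[CH:8]=[CH2:3])cc1`. On the left stands one neutral molecule, `O=[S@]1CC(c2ccc(Br)cc2)=CCO1`, with a six-membered ring of one sulfur, one oxygen and four carbons. On the right stand two molecules, sulfur dioxide `O=S=O` and the diene `C=CC(=C)c1ccc(Br)cc1`. The step drawn here, read from left to right, is a retro-hetero-Diels-Alder loss of sulfur dioxide from a sultine to a diene.

Now the atoms, one at a time. S1 carries three bonds as drawn: one to C5, one to the ring oxygen O9, and a double bond to an oxygen outside the ring. That outer oxygen stays on sulfur on both sides of the arrow. S1 is also drawn as a stereocentre, and sulfur dioxide has none. C5 is a methylene between S1 and C7. C3 is a methylene between C8 and O9. C7 carries the para-bromophenyl group and no hydrogen. C8 carries one hydrogen, and C7-C8 is the double bond of the ring. The bromine sits on the aryl ring opposite the point where that ring joins C7, and the aryl ring is drawn the same on both sides.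

What has to happen is easy to read off. Two bonds break: C5-S1 and C3-O9. No bond forms between separate atoms here. The ring opens at those two places, and its six atoms part into a two-atom piece and a four-carbon chain. O9-S1 rises to a double bond, which gives sulfur its second double bond to oxygen. C5-C7 rises to a double bond, and so does C8-C3. C7-C8 drops to a single bond. The chain C5, C7, C8, C3 is then the diene, with methylene ends at C5 and C3, and the aryl group on the inner carbon C7. All of this happens in the same step. At the saddle point the reacting atoms form a ring of six atoms, and the transition state is classed as endo.

Counted from the minimum at the reactant end of the path, the energies are electronic, at B3LYP-D3(BJ)/def2-SVP in the gas phase; how far a bond has come is measured by the share made of its change in Wiberg bond order from end to end of the path. 18.8 kcal/mol up to the saddle point, +9.5 kcal/mol from end to end of the path. The saddle point in numbers: C5-S1 2.21 Å (bond order 0.45) and C3-O9 2.01 Å (bond order 0.37). 57%: so far, on the mean, the two breaking bonds have come at the saddle point; over 63 steps of the class, computed alike, the median is 56%, and the middle eight tenths run from 52% to 57%: this step lies at the upper edge of that span, within a point of its end. Of these steps the half with a reaction energy of +7.4 kcal/mol or under has its saddle points at a median of 54%, the other half at 56%: in this class the bonds have come less far at the saddle points of the less uphill steps; this step is of the more uphill half. Beside two other classes computed alike, from the most downhill on, each with its median reaction energy and the median of how far the bonds have come at its saddle points: a 1,3-dipolar cycloaddition of an azomethine imine to an alkyne, 57 steps: -58.7 kcal/mol, 24%; a [2+2] cycloaddition of a ketene with an alkene to a cyclobutanone, 53 steps: -28.4 kcal/mol, 41%; this step's class, 63 steps: +7.4 kcal/mol, 56%. In this step's class the bonds have come within 4 points of the class's median in eight of ten or more of the steps: so much to allow for on a next step of the class; less far the less uphill that next step is.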